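The groups on the reacting atoms can be read straight off the drawing: `C[C:6]1=[CH:5][C:4](=O)[C@@:1]1(C)C(F)F>>C/[C:6]([CH:5]=[C:4]=O)=[C:1](/C)C(F)F`. The step drawn here, read from left to right, is an electrocyclic ring opening of a cyclobutenone to a vinylketene. C1 carries a methyl group and a difluoromethyl group and is a drawn stereocentre, C6 carries a methyl group, C5 carries one hydrogen, and C4 carries the carbonyl oxygen. On the left the molecule is a four-membered carbon ring made up of C1, C4, C5 and C6, with the ring double bond between C5 and C6 and with C1 bonded to both C4 and C6. On the right the molecule is an open chain with no ring in it. There C4 is the central carbon of the ketene, double-bonded to its oxygen and to C5, and a single bond links C5 to C6. C4-C1 breaks, and no new pair of atoms is joined. C5-C6 drops to a single bond, C4-C5 rises to a double bond, and C6-C1 rises to a double bond. The stereocentre at C1 is gone on the right, and the drawing fixes the geometry of C6-C1 with the two methyl groups trans across it. The geometries come from B3LYP-D3(BJ)/def2-SVP and stay the same at both levels; the comparison is of electronic energies in the gas phase; by reaction energy is meant the difference between the reactant and the product, each at its lowest located minimum. This step's reaction energy reads 1.6 kcal/mol at M06-2X/def2-TZVP and 4.3 kcal/mol at ωB97M-V/def2-TZVP: the reaction energy shifts by +2.7 kcal/mol. In this class, with 919 steps counted, the median shift is +2.5 kcal/mol and eight of ten fall between +2.0 kcal/mol and +3.1 kcal/mol; among those counted, this step lies inside that span. On a further step of the class, the reaction energy at ωB97M-V/def2-TZVP is estimated as the one at M06-2X/def2-TZVP plus 2.5 kcal/mol; the margin is 0.6 kcal/mol (how far the span above reaches from its median); the margin is on the shift between the two levels alone, not on how accurate either level is. This step by the rule: 1.6 kcal/mol plus 2.5 kcal/mol comes to 4.1 kcal/mol; the value computed at ωB97M-V/def2-TZVP is 4.3 kcal/mol; 0.2 kcal/mol apart, inside the margin.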